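`C/[CH:3]=[CH:4]/CC#N.Clc1ccc([C:5](=[O:7])[O:8][OH:1])cc1>>C[C@@H:3]1[C@@H:4](CC#N)[O:1]1.Clc1ccc([C:5]([OH:7])=[O:8])cc1`

`C/[CH:3]=[CH:4]/CO.Clc1ccc([C:5](=[O:7])[O:8][OH:1])cc1>>C[C@@H:3]1[C@@H:4](CO)[O:1]1.Clc1ccc([C:5]([OH:7])=[O:8])cc1`

The pair shown is made of two reactions of a single class: from left to right as drawn, an epoxidation of an alkene by a peracid (the Prilezhaev reaction) each time.

One group is all that separates the two drawings: the first reaction is the cyanomethyl member, with a cyanomethyl group on C4, and the second is the hydroxymethyl member, with a hydroxymethyl group on C4. On the left-hand side of each stands an alkene with a methyl group on C3 and the varied group on C4. Beside it stands the same peracid, a chlorinated benzene ring carrying C5, with O7 double-bonded to C5, O8 bonded to C5, O1 bonded to O8 and H1 bonded to O1. On the right-hand side of each stand an epoxide and chlorobenzoic acid. An epoxide is a three-membered ring holding one oxygen. Reading across the arrow, the new bonds are C3-O1 and C4-O1, which close that ring, and H1-O7, the hydroxyl bond of the acid. The bonds that are gone are O1-O8 and O1-H1. C3-C4 drops to a single bond, O8-C5 rises to a double bond and C5-O7 drops to a single bond. The varied group sits directly on an atom whose bonds change: on the left-hand side its methylene carbon is bonded to C4 of the double bond, and on the right-hand side to C4 of the epoxide ring. The cyano group and the hydroxyl group each stand one carbon away from C4.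

What is compared throughout is the electronic reaction energy in the gas phase; either member's reaction energy is a difference between the separate, relaxed molecules of the two sides: right-hand side less left-hand side; reactants and products keep the structures optimised at B3LYP-D3(BJ)/def2-SVP, at whichever level their energy is computed; which member has the lower, that is the more negative, reaction energy is said only for differences above 1.0 kcal/mol.

The cyanomethyl member's reaction energy at B3LYP-D3(BJ)/def2-SVP amounts to -50.5 kcal/mol, the hydroxymethyl member's to -53.5 kcal/mol: a difference of 3.0 kcal/mol, and the hydroxymethyl member lies lower.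

Taken at B3LYP-D3(BJ)/def2-TZVP, the reaction energy is -47.7 kcal/mol in the cyanomethyl member's case and -50.1 kcal/mol in the hydroxymethyl member's; the difference comes to 2.4 kcal/mol, and the lower value belongs to the hydroxymethyl member.

The difference, the hydroxymethyl member's reaction energy less the cyanomethyl member's, is itself a reaction energy: that of a formal exchange, the hydroxymethyl member's reaction run forwards and the cyanomethyl member's run backwards.

The step from B3LYP-D3(BJ)/def2-SVP to B3LYP-D3(BJ)/def2-TZVP changes the reaction energy of the cyanomethyl member by +2.8 kcal/mol and that of the hydroxymethyl member by +3.4 kcal/mol; the difference reads -3.0 kcal/mol at B3LYP-D3(BJ)/def2-SVP and -2.4 kcal/mol at B3LYP-D3(BJ)/def2-TZVP and so changes by 0.6 kcal/mol.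

From 412 reactions of this class 570 pairs were formed and counted: 0.2 kcal/mol is the median size of a difference's change, 2.9 kcal/mol that of a reaction energy's shift; in eight pairs out of ten the change is 0.5 kcal/mol or less; 314 pairs can be ranked at B3LYP-D3(BJ)/def2-SVP, and at B3LYP-D3(BJ)/def2-TZVP the ranking is unchanged in 302, reversed in none and lost, as too close, in 12; this pair is part of that count.

For one more pair from the class, the difference at B3LYP-D3(BJ)/def2-SVP serves as the estimate at B3LYP-D3(BJ)/def2-TZVP, to within 0.5 kcal/mol eight times out of ten; in 302 of the 314 ranked pairs the lower member stays the same; one reaction energy alone shifts by 2.9 kcal/mol in the median, at least double the 0.2 kcal/mol of a difference; whether either level is right in itself, these counts do not say.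

Held against that rule, this pair's difference changes by 0.6 kcal/mol, outside the rule's 0.5 kcal/mol; at B3LYP-D3(BJ)/def2-SVP as at B3LYP-D3(BJ)/def2-TZVP, the lower reaction energy belongs to the hydroxymethyl member.

How often such an estimate holds was counted on some computed cases of the class; for further cases it may hold less often.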